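`CS[C:5](=[S:3])[O:1][C@@H:9](C)[CH2:7]CC=O`

C5 carries three groups: a methylthio group, the thione sulfur S3 and the oxygen O1. O1 links C5 to C9, a carbon that bears a methyl group and one hydrogen. Next to C9 stands C7, which bears H7, a further hydrogen and a chain that ends in an aldehyde group. The step as drawn is `CS[C:5](=[S:3])[O:1][C@@H:9](C)[CH2:7]CC=O>>CS[C:5]([SH:3])=[O:1].C/[CH:9]=[CH:7]\CC=O`.

As drawn, from left to right, this step is a Chugaev elimination.

The two sides of the drawing name the changes. H7-S3 forms; H7-C7 and C9-O1 break. C7-C9 rises to a double bond, O1-C5 rises to a double bond and C5-S3 drops to a single bond. At the transition state the reacting atoms H7, S3, C5, O1, C9 and C7 form a ring of six atoms.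

What should one look for from these structures alone? The forecaster pictured a single stage and no intermediate. The forecaster reasoned that the weak carbon-sulfur double bond would make S3 a good hydrogen acceptor, and it guessed the barrier from that. The forecaster reasoned that the two bonds at H7 would be coupled, and it thought that H7-C7 would change before H7-S3. The forecaster judged that the transition state would be central.

The calculation comes next, and two conventions go with it. For the energies, here the level is B3LYP-D3(BJ)/def2-SVP in the gas phase, energies are told in electronic energy and a barrier is measured from the minimum at the reactant end of the path, save where something else is named. For the bonds, by bond order is meant the Wiberg bond order in the IAO basis, by charge the IAO charge.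

Take H7 between C7 and S3, and O1 on C9. Where do these atoms stand at the middle of the stretch? At 50% of the stretch of the path in which the bonds change, the electronic energy at B3LYP-D3(BJ)/def2-SVP in the gas phase is 28.6 kcal/mol above the minimum at the reactant end of the path, with H7-S3 at 1.92 Å (bond order 0.22), H7-C7 at 1.18 Å (0.67), C9-O1 at 2.10 Å (0.32).

Where does the transition state lie? The transition state comes at 57% of the stretch of the path in which the bonds change. The blind forecast that the transition state would be central holds: judged by how far the bond changes have come at the transition state, 46% on average (under 40% early, over 60% late), the transition state is central; the per cent of the stretch says where it lies on the way, which is another measure.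

How high is the climb? The calculation gives a barrier of 32.9 kcal/mol above the minimum at the reactant end of the path, in electronic energy at ωB97M-V/def2-TZVP//B3LYP-D3(BJ)/def2-SVP in the gas phase. On the path itself the climb comes to a barrier of 28.8 kcal/mol above the minimum at the reactant end of the path, in electronic energy at B3LYP-D3(BJ)/def2-SVP in the gas phase. The blind forecast of 33.0 kcal/mol for the barrier in electronic energy above the minimum at the reactant end of the path at B3LYP-D3(BJ)/def2-SVP in the gas phase lies 4.2 kcal/mol over the calculated value.

Do the bonds change together or one after the other? Along the path C9-O1 changes before H7-S3. In figures, C9-O1 has made half of its change by 41% of the stretch of the path in which the bonds change. At H7, H7-S3 has made half of its change by 66% of that stretch, and H7-C7 has made half of its change by 65% of that stretch. For the two bonds at H7, the blind forecast that H7-C7 would change before H7-S3 along the path stays open: the calculation does not settle it.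

How many stages does the path have? The forecast that the path would run in one stage holds: the path has a single stage.

Now S3 and C7 once more, with H7 between them, and C9-O1 beside them. At 96% of the stretch of the path in which the bonds change, the electronic energy at B3LYP-D3(BJ)/def2-SVP in the gas phase is 17.2 kcal/mol above the minimum at the reactant end of the path, with H7-S3 at 1.37 Å (bond order 0.87), H7-C7 at 1.88 Å (0.08), C9-O1 at 2.42 Å (0.03).

At 96% of that stretch the path is not yet at its end: the energy there lies 11.6 kcal/mol above the minimum at the product end of the path. The step has a 5.6 kcal/mol reaction energy between the minima at the two ends of the path, in electronic energy at B3LYP-D3(BJ)/def2-SVP in the gas phase.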